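`O=C(C(F)(F)F)[C:3]1=[CH:6][C@H:7](c2ccccc2)[S:5](=O)(=O)[CH2:2]1`

A phenyl ring on C7, a bare methylene at C2 and a trifluoroacetyl group on C3 are the things to spot around the sulfone in `O=C(C(F)(F)F)[C:3]1=[CH:6][C@H:7](c2ccccc2)[S:5](=O)(=O)[CH2:2]1>>O=C(C(F)(F)F)[C:3](/[CH:6]=[CH:7]/c1ccccc1)=[CH2:2].O=[S:5]=O`.

As drawn, from left to right, this step is a cheletropic loss of sulfur dioxide from a 3-sulfolene to a diene.

The reactant `O=C([C:3]1=[CH:6][C@H:7](c2ccccc2)[S:5](=O)(=O)[CH2:2]1)C(F)(F)F` is a single molecule built on a five-membered ring of one sulfur and four carbons. Its sulfur, S5, carries two oxygens. The product side has two molecules: the open-chain diene `[CH2:2]=[C:3](/[CH:6]=[CH:7]/c1ccccc1)C(=O)C(F)(F)F` and sulfur dioxide, `O=[S:5]=O`. S5 ends up in that small molecule with both its oxygens, and two bonds break to get it there: C7-S5 and C2-S5. Nothing new joins two atoms that were apart. What is new is double-bond character between atoms that were already neighbours: C7-C6 rises to a double bond, and C3-C2 rises to a double bond. C6-C3, the one double bond of the ring, drops to a single bond. C7 is drawn as a stereocentre in the reactant, and that stereocentre is gone in the diene. The drawing of the diene puts the phenyl ring and C3 trans to each other across the C7-C6 double bond. C2 becomes the methylene end of the diene, and C7 becomes the alkene carbon that bears the phenyl ring.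

In this class one molecule becomes two; a single level serves throughout, B3LYP-D3(BJ)/def2-SVP in the gas phase, for geometries and harmonic frequencies too; each reaction energy is the difference between the separate, relaxed molecules of the two sides: what the product side has, less what the reactant side has. For this step the calculation gives a reaction energy of 7.5 kcal/mol in electronic energy and of 4.5 kcal/mol with zero-point energy: its correction is -3.0 kcal/mol. Every vibration keeps some energy even at absolute zero, its zero-point energy; one molecule ends as two, so some vibrations have turned into free motion, and the product side holds less zero-point energy. Whatever the class, over 8,144 computed steps in which one molecule becomes two, the largest with 24 non-hydrogen atoms, the median correction is -3.8 kcal/mol, four in five from -5.0 kcal/mol to -2.4 kcal/mol; for a step whose class is not counted, that gives: electronic reaction energy less 3.8 kcal/mol, margin 1.4 kcal/mol. Counting this class alone, 493 steps give a median correction of -3.5 kcal/mol, four in five between -3.8 kcal/mol and -3.2 kcal/mol; this step lies over that range. The class's rule gives a further step's reaction energy with zero-point energy as its electronic reaction energy less 3.5 kcal/mol, give or take 0.3 kcal/mol, as far as that range reaches from the median; the two margins come from how far the corrections scatter; the error of the level itself is in neither. This step by the coarser rule: 3.7 kcal/mol, against 4.5 kcal/mol from the calculation, a gap of 0.8 kcal/mol, inside that rule's margin of 1.4 kcal/mol. Worked with the class's median, 7.5 kcal/mol less 3.5 kcal/mol comes to 4.0 kcal/mol, 0.5 kcal/mol from the computed 4.5 kcal/mol, outside the class's margin of 0.3 kcal/mol; the nearer estimate is the class's. This step's electronic reaction energy is better taken from ωB97M-V/def2-TZVP, which on the same geometries gives +17.1 kcal/mol.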